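`FC(F)(F)[C:8]([CH:2]=[CH2:9])=[CH2:4].C[N:6]=[O:7]`

Both dienes carry their group on C8, an inner carbon of the four-carbon chain C4, C8, C2, C9: `C=CC(=C)C(F)(F)F` bears a trifluoromethyl group there and `C=CC(=C)OC` a methoxy group. Each meets the same nitroso partner, `CN=O`. Drawn for the trifluoromethyl member, the reaction is `FC(F)(F)[C:8]([CH:2]=[CH2:9])=[CH2:4].C[N:6]=[O:7]>>C[N:6]1[CH2:4][C:8](C(F)(F)F)=[CH:2][CH2:9][O:7]1`. Two bonds form, C4-N6 and C9-O7, and the reacting atoms make up a ring of six atoms in an endo transition state. In the same step C8-C2 rises to a double bond, while C4-C8, C2-C9 and N6-O7 each drop to a single bond. The varied group stands on C8, an atom that forms no new bond. C8 is bonded directly to C4, the carbon that takes N6, and lies two bonds from C9, the carbon that takes O7.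

The forecaster reasoned that the reaction would run mainly on the flow of density from the filled frontier orbital of the diene into the empty orbital of the nitroso group. It reasoned that whatever raised that filled orbital should bring the barrier down. The methoxy group on C8 was thought to push density toward C4 and C9 through its oxygen lone pair, mistakenly in the case of C9, since resonance from that lone pair reaches only the C4 terminus. The forecaster expected the trifluoromethyl group to withdraw density and leave both termini less nucleophilic. It concluded that the methoxy member would have the lower barrier, and it guessed the gap between the two.

What follows is electronic energy at ωB97M-V/def2-TZVP on geometries from B3LYP-D3(BJ)/def2-SVP in the gas phase wherever nothing else is named, with each barrier counted from the separated molecules. The blind forecast that the methoxy member would have the lower barrier does not hold: the barrier in electronic energy above the separated molecules at ωB97M-V/def2-TZVP//B3LYP-D3(BJ)/def2-SVP in the gas phase for the trifluoromethyl member, 10.2 kcal/mol, is lower than that for the methoxy member, 15.1 kcal/mol. On the size of the gap, the blind forecast of 4.0 kcal/mol for the gap by which the methoxy member would lie below the other, both barriers taken in electronic energy above the separated molecules at ωB97M-V/def2-TZVP//B3LYP-D3(BJ)/def2-SVP in the gas phase, came out 8.9 kcal/mol too large. From one member to the other, the barrier in electronic energy above the separated molecules at ωB97M-V/def2-TZVP//B3LYP-D3(BJ)/def2-SVP in the gas phase of the trifluoromethyl member lies 4.9 kcal/mol below that of the methoxy member.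

The group stands beside C4, and the bond to ask about at the transition state is C4-N6. C4-N6 at the transition state of the trifluoromethyl member, 1.95 Å, is longer than that bond at the transition state of the methoxy member, 1.90 Å. At the other terminus the distance to look at is C9-O7, two bonds from the group. C9-O7 at the transition state of the trifluoromethyl member, 2.67 Å, is longer than that bond at the transition state of the methoxy member, 2.61 Å. How far has each forming bond come within its own member? By bond order is meant the Wiberg bond order in the IAO basis, at B3LYP-D3(BJ)/def2-SVP. C4-N6 is further along than C9-O7 at the transition state of the trifluoromethyl member, and at the transition state of the methoxy member, C4-N6 is further along than C9-O7. Across the pair, the two members are about the same in the mean share of their change in bond order that the two forming bonds have made and the synchronicity, all at the transition state. Along the path, the transition state is early in both members. Where the step ends, at `CN1CC(C(F)(F)F)=CCO1` and `COC1=CCON(C)C1`, the reaction energy in electronic energy between the separate, relaxed molecules of the two sides at ωB97M-V/def2-TZVP//B3LYP-D3(BJ)/def2-SVP in the gas phase for the methoxy member, -35.2 kcal/mol, is higher than that for the trifluoromethyl member, -38.2 kcal/mol. For a second pair of barriers, the barrier in electronic energy above the separated molecules at B3LYP-D3(BJ)/def2-SVP in the gas phase for the methoxy member, 5.0 kcal/mol, is higher than that for the trifluoromethyl member, 0.8 kcal/mol.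

And the C9-O7 distance at the transition state, does it go along with the barrier?

In this pair the lower barrier in electronic energy above the separated molecules at ωB97M-V/def2-TZVP//B3LYP-D3(BJ)/def2-SVP in the gas phase goes with the longer C9-O7 distance at the transition state.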